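In the ketene `O=[C:2]=[C:7](Cl)Cl`, two chlorine atoms sit on C7, and the neighbouring C2 is the carbonyl carbon. In the alkyne `C[C:8]#[C:9]Cc1ccccc1`, a methyl group sits on C8 and a benzyl group on C9, and the two ends of the triple bond therefore differ. The reactant side holds these two separate molecules, and the product side holds one molecule, `C[C:8]1=[C:9](Cc2ccccc2)[C:7](Cl)(Cl)[C:2]1=O`. The step drawn here, read from left to right, is a [2+2] cycloaddition of a ketene with an alkyne to a cyclobutenone. No species on either side carries a formal charge. The product contains a four-membered carbon ring with a ketone carbonyl and one carbon-carbon double bond. Two pairings of the alkyne's ends with the ketene's carbons exist. The drawn pairing creates the two new bonds of the product side: C7-C9 joins the chlorine-bearing carbon to the benzyl-bearing carbon, and C2-C8 joins the carbonyl carbon to the methyl-bearing carbon. No bond of the reactants is gone altogether. C7-C2 drops to a single bond, and C8-C9, a triple bond in the alkyne, is the double bond of the product. C7 ends with four single bonds and is the one saturated carbon of the ring. Each reaction energy is the difference between the separate, relaxed molecules of the two sides: what the product side has, less what the reactant side has; geometries, harmonic frequencies and energies are all computed at B3LYP-D3(BJ)/def2-SVP in the gas phase; throughout this class two molecules become one. In electronic energy the reaction energy is -62.9 kcal/mol, with zero-point energy -59.8 kcal/mol: this step's correction comes to +3.1 kcal/mol. The correction is a change in zero-point energy, the energy that every vibration keeps even at absolute zero: two molecules end as one, so free motion has turned into further vibrations, and the product side holds more zero-point energy. For the 30,156 computed steps of whatever class in which two molecules become one, the largest with 28 non-hydrogen atoms, the corrections centre on a median of +4.5 kcal/mol, with four in five between +3.4 kcal/mol and +5.6 kcal/mol; a step of an unknown class can go by the rule by the count of molecules: add 4.5 kcal/mol to its electronic reaction energy, with a margin of 1.1 kcal/mol. That count is mostly of cycloadditions, though, and a whole class of any kind can lie outside its margin. Counting this class alone, 108 steps give a median correction of +3.9 kcal/mol, four in five between +3.4 kcal/mol and +5.1 kcal/mol; this step's own correction lies under that range. With the class known, add 3.9 kcal/mol to a further step's electronic reaction energy to get the one with zero-point energy, with a margin of 1.2 kcal/mol (how far that range reaches from its median: at least four in five of the counted steps stay within that margin); the margins told here describe the correction's spread, not the reaction energy's accuracy. On this step, by the count of molecules alone, -62.9 kcal/mol plus 4.5 kcal/mol gives -58.4 kcal/mol, which lies 1.4 kcal/mol from the computed -59.8 kcal/mol: outside the count's margin of 1.1 kcal/mol. The class's rule yields -62.9 kcal/mol plus 3.9 kcal/mol, that is -59.0 kcal/mol, and leaves 0.8 kcal/mol to the computed -59.8 kcal/mol: inside the class's margin of 1.2 kcal/mol; of the two the class's rule lands nearer; since the class's margin is the longer side of the class's range, a step beyond the end nearer the median can still lie inside that margin.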